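I look first at the groups around the reacting atoms in `N#C[C:3]1=[CH:8][C@@H:5]2[CH:1]=[C:7](c3ccccc3)[C@H:2]1[CH2:11][CH2:6]2>>N#C[c:3]1[cH:2][c:7](-c2ccccc2)[cH:1][cH:5][cH:8]1.[CH2:11]=[CH2:6]`. A cyano group sits on C3. A phenyl group sits on C7. Both of these carbons are bonded to C2, so C2 is the bridgehead with both groups next to it. The other bridgehead is C5, and it carries hydrogen alone. C3 is double-bonded to C8, and C7 is double-bonded to C1. C11 and C6 make the two-carbon bridge. I commit to the bond changes: C2-C11 breaks and C5-C6 breaks. C11 and C6 leave as ethylene. The six carbons C1, C2, C3, C5, C7 and C8 remain as one ring, with the cyano and phenyl groups on it.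

The step drawn here, read from left to right, is a retro-Diels-Alder loss of an alkene from a bicyclooctadiene to an arene.

Which way would the energy go? From the structures one would expect a clear release of energy, since a conjugated arene ring should replace two isolated alkenes in a cage. The forecaster argued that the phenyl and cyano groups should add to that release. And what would the climb cost? The forecaster reasoned that both bonds must stretch before delocalisation sets in. The forecaster expected the two groups to ease that climb, since they should stabilise the delocalised ring.

Now I need a convention for the count. Unless something else is named, barriers are counted from the reactant at its lowest located minimum and given in electronic energy, in the gas phase, at ωB97M-V/def2-TZVP//B3LYP-D3(BJ)/def2-SVP. For this step the calculation gives a barrier that comes to 36.0 kcal/mol in electronic energy above the reactant at its lowest located minimum at ωB97M-V/def2-TZVP//B3LYP-D3(BJ)/def2-SVP in the gas phase. Turning to the climb: the blind forecast of 40.0 kcal/mol for the barrier in electronic energy above the reactant at its lowest located minimum at ωB97M-V/def2-TZVP//B3LYP-D3(BJ)/def2-SVP in the gas phase came out 4.0 kcal/mol too high.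

Where else can I start the count? The minimum at the reactant end of the path is a starting point of its own. From there I get a barrier that comes to 36.0 kcal/mol in electronic energy above the minimum at the reactant end of the path at ωB97M-V/def2-TZVP//B3LYP-D3(BJ)/def2-SVP in the gas phase.

Next I keep the structures and change the level. With the saddle point and the minima on both sides kept as optimised at B3LYP-D3(BJ)/def2-SVP, the barrier in electronic energy above the reactant at its lowest located minimum in the gas phase comes to 30.0 kcal/mol at B3LYP-D3(BJ)/def2-SVP, 33.0 kcal/mol at M06-2X/def2-TZVP, 36.3 kcal/mol at PBE0-D3(BJ)/def2-SVP and 36.0 kcal/mol at ωB97M-V/def2-TZVP. I take the shifts one at a time. Set against B3LYP-D3(BJ)/def2-SVP, M06-2X/def2-TZVP//B3LYP-D3(BJ)/def2-SVP raises the barrier, counted from the reactant at its lowest located minimum, by 3.0 kcal/mol; both barriers are in electronic energy in the gas phase. Now the other one. Set against B3LYP-D3(BJ)/def2-SVP, PBE0-D3(BJ)/def2-SVP//B3LYP-D3(BJ)/def2-SVP raises the barrier, counted from the reactant at its lowest located minimum, by 6.3 kcal/mol; both barriers are in electronic energy in the gas phase.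

Where does the step lead? The step comes with a reaction energy that comes to 1.2 kcal/mol in electronic energy between the minima at the two ends of the path at ωB97M-V/def2-TZVP//B3LYP-D3(BJ)/def2-SVP in the gas phase. I also get a reaction energy that comes to -2.4 kcal/mol in electronic energy between the minima at the two ends of the path at B3LYP-D3(BJ)/def2-SVP in the gas phase. The calculation adds a reaction energy that comes to 4.2 kcal/mol in electronic energy between the separate, relaxed molecules of the two sides at ωB97M-V/def2-TZVP//B3LYP-D3(BJ)/def2-SVP in the gas phase. As for the overall energy change, the blind forecast of -33.0 kcal/mol for the reaction energy in electronic energy between the separate, relaxed molecules of the two sides at ωB97M-V/def2-TZVP//B3LYP-D3(BJ)/def2-SVP in the gas phase came out 37.2 kcal/mol too low.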